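How high is the barrier of this step, and how far does that number differ from one level of theory to another?

Start from the drawing: `C[C:8]1=[C:3](c2ccc([N+](=O)[O-])cc2)[CH2:9]S[CH2:6]1>>C[c:8]1[c:3](-c2ccc([N+](=O)[O-])cc2)[cH:9]s[cH:6]1.[H][H]`. The reacting hydrogens sit on C9 and C6, the two ring carbons joined to the sulfur: H9 on C9 and H6 on C6. Next to C9 stands C3, which bears the nitrophenyl group. Next to C6 stands C8, which bears the methyl group. As drawn, from left to right, this step is a loss of dihydrogen from a five-membered ring (a 1,4-elimination across the ring).

Read the bonds off the two sides. H9-C9 and C6-H6 break, and H9-H6 forms. Inside the ring, C9-C3 rises to a double bond, C8-C6 rises to a double bond too, and C3-C8 drops to a single bond.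

The saddle point and the minima on both sides were optimised at B3LYP-D3(BJ)/def2-SVP. Every other level here is a single point on those geometries. So what number does each level put on this saddle point, and how far does each stand from the number at the geometry's own level?

Unless something else is named, an energy here is an electronic energy at B3LYP-D3(BJ)/def2-SVP in the gas phase and a barrier is counted from the reactant at its lowest located minimum. On that footing the calculation arrives at a barrier that comes to 59.1 kcal/mol in electronic energy above the reactant at its lowest located minimum at B3LYP-D3(BJ)/def2-SVP in the gas phase. The single points open with a barrier that comes to 65.5 kcal/mol in electronic energy above the reactant at its lowest located minimum at B3LYP/6-31G(d)//B3LYP-D3(BJ)/def2-SVP in the gas phase. The next one brings a barrier that comes to 63.2 kcal/mol in electronic energy above the reactant at its lowest located minimum at B3LYP-D3(BJ)/6-31G(d)//B3LYP-D3(BJ)/def2-SVP in the gas phase. Third comes a barrier that comes to 66.6 kcal/mol in electronic energy above the reactant at its lowest located minimum at M06-2X/6-31G(d)//B3LYP-D3(BJ)/def2-SVP in the gas phase. The set closes with a barrier that comes to 64.7 kcal/mol in electronic energy above the reactant at its lowest located minimum at ωB97X-D/def2-SVP//B3LYP-D3(BJ)/def2-SVP in the gas phase.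

Now the reaction energies. Here the calculation opens with a 15.9 kcal/mol reaction energy in electronic energy between the separate, relaxed molecules of the two sides at B3LYP-D3(BJ)/def2-SVP in the gas phase. Then come a 16.6 kcal/mol reaction energy in electronic energy between the separate, relaxed molecules of the two sides at B3LYP/6-31G(d)//B3LYP-D3(BJ)/def2-SVP in the gas phase and an 18.3 kcal/mol reaction energy in electronic energy between the separate, relaxed molecules of the two sides at B3LYP-D3(BJ)/6-31G(d)//B3LYP-D3(BJ)/def2-SVP in the gas phase. The remaining two entries are a 19.8 kcal/mol reaction energy in electronic energy between the separate, relaxed molecules of the two sides at M06-2X/6-31G(d)//B3LYP-D3(BJ)/def2-SVP in the gas phase and a 19.6 kcal/mol reaction energy in electronic energy between the separate, relaxed molecules of the two sides at ωB97X-D/def2-SVP//B3LYP-D3(BJ)/def2-SVP in the gas phase.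

What, then, is each shift against the geometry's own level? Taking the levels in the same order, going from B3LYP-D3(BJ)/def2-SVP to B3LYP/6-31G(d)//B3LYP-D3(BJ)/def2-SVP, in electronic energy in the gas phase, raises the barrier, counted from the reactant at its lowest located minimum, by 6.4 kcal/mol. Next, going from B3LYP-D3(BJ)/def2-SVP to B3LYP-D3(BJ)/6-31G(d)//B3LYP-D3(BJ)/def2-SVP, in electronic energy in the gas phase, raises the barrier, counted from the reactant at its lowest located minimum, by 4.1 kcal/mol. For the third single point, going from B3LYP-D3(BJ)/def2-SVP to M06-2X/6-31G(d)//B3LYP-D3(BJ)/def2-SVP, in electronic energy in the gas phase, raises the barrier, counted from the reactant at its lowest located minimum, by 7.5 kcal/mol. Finally, going from B3LYP-D3(BJ)/def2-SVP to ωB97X-D/def2-SVP//B3LYP-D3(BJ)/def2-SVP, in electronic energy in the gas phase, raises the barrier, counted from the reactant at its lowest located minimum, by 5.6 kcal/mol.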